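The bonds to make and break can be read straight off the drawing, `CC(=O)OC[C:4]1([N+:8](=[O:3])[O-:7])CCC[CH2:1]1>>CC(=O)OC[C:4]1=[CH:1]CCC1.[N:8](=[O:3])[OH:7]`: H1-O7 forms, H1-C1 breaks and C4-N8 breaks. The reactant is a ring of five carbons. C4 carries the nitro group and a side chain that ends in an acetate ester; C1 is its ring neighbour and holds H1. O7 is one of the two nitro oxygens, so the hydrogen ends up on the nitro group, and the nitrogen leaves with it as one small molecule. With H1-C1 and C4-N8 gone, C1-C4 rises to a double bond inside the ring, and the ester side chain stays on C4. The step drawn here, read from left to right, is a five-centre loss of nitrous acid from a nitroalkane.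

A chemist planning around this step wants plain answers. How high is the saddle point between these two sides? How far apart do the barriers lie when the same saddle point is read at other levels? And where do the products end up against the reactant? The saddle point and the minima on both sides were optimised at B3LYP-D3(BJ)/def2-SVP in gas phase; every other level here is a single point on those geometries. One convention for everything that comes: unless the sentence names something else, read every energy as electronic energy at B3LYP-D3(BJ)/def2-SVP in the gas phase and every barrier as measured from the reactant at its lowest located minimum.

In the calculation, the climb to the saddle point comes out as a 41.7 kcal/mol barrier at B3LYP-D3(BJ)/def2-SVP in the gas phase, in electronic energy, above the reactant at its lowest located minimum. Next comes a 41.1 kcal/mol barrier at B3LYP/def2-SVP//B3LYP-D3(BJ)/def2-SVP in the gas phase, in electronic energy, above the reactant at its lowest located minimum. The third reading is a 42.6 kcal/mol barrier at B3LYP/6-31G(d)//B3LYP-D3(BJ)/def2-SVP in the gas phase, in electronic energy, above the reactant at its lowest located minimum. Turning to the remaining two levels, the saddle point carries a 50.0 kcal/mol barrier at M06-2X/6-31G(d)//B3LYP-D3(BJ)/def2-SVP in the gas phase, in electronic energy, above the reactant at its lowest located minimum. The final reading is a 46.3 kcal/mol barrier at M06-2X/6-311+G(d,p)//B3LYP-D3(BJ)/def2-SVP in the gas phase, in electronic energy, above the reactant at its lowest located minimum.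

Now the product side, in the same order of levels. The step comes with a reaction energy of 26.2 kcal/mol at B3LYP-D3(BJ)/def2-SVP in the gas phase, in electronic energy, between the separate, relaxed molecules of the two sides. Next comes a reaction energy of 19.9 kcal/mol at B3LYP/def2-SVP//B3LYP-D3(BJ)/def2-SVP in the gas phase, in electronic energy, between the separate, relaxed molecules of the two sides. The third entry is a reaction energy of 19.4 kcal/mol at B3LYP/6-31G(d)//B3LYP-D3(BJ)/def2-SVP in the gas phase, in electronic energy, between the separate, relaxed molecules of the two sides. Then there is a reaction energy of 27.2 kcal/mol at M06-2X/6-31G(d)//B3LYP-D3(BJ)/def2-SVP in the gas phase, in electronic energy, between the separate, relaxed molecules of the two sides. The final entry is a reaction energy of 23.2 kcal/mol at M06-2X/6-311+G(d,p)//B3LYP-D3(BJ)/def2-SVP in the gas phase, in electronic energy, between the separate, relaxed molecules of the two sides.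

Back to the saddle point, and to the shifts in its barrier. The dispersion term comes up for its own look. At B3LYP-D3(BJ)/def2-SVP, in electronic energy, the D3(BJ) dispersion term moves the barrier, counted from the reactant at its lowest located minimum, by 0.6 kcal/mol: the two values count as about the same. The change of basis set is the next thing to ask about. Going from B3LYP-D3(BJ)/def2-SVP to B3LYP/6-31G(d)//B3LYP-D3(BJ)/def2-SVP, in electronic energy in the gas phase, moves the barrier, counted from the reactant at its lowest located minimum, by 0.9 kcal/mol: the two values count as about the same (this shift includes the effect of dropping the dispersion correction). Two levels remain, each set against the level of the geometry. Going from B3LYP-D3(BJ)/def2-SVP to M06-2X/6-31G(d)//B3LYP-D3(BJ)/def2-SVP, in electronic energy in the gas phase, raises the barrier, counted from the reactant at its lowest located minimum, by 8.3 kcal/mol. The final comparison is this one: going from B3LYP-D3(BJ)/def2-SVP to M06-2X/6-311+G(d,p)//B3LYP-D3(BJ)/def2-SVP, in electronic energy in the gas phase, raises the barrier, counted from the reactant at its lowest located minimum, by 4.6 kcal/mol.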